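Which bonds are made and broken in `[CH:8]#[N+:1][NH-:3].CO/[CH:7]=[CH:5]/[N+](=O)[O-]>>CO[C@H:7]1[NH:3][N:1]=[CH:8][C@@H:5]1[N+](=O)[O-]`, starting from C8-C5 and N3-C7?

As drawn, from left to right, this step is a 1,3-dipolar cycloaddition of a nitrile imine to an alkene.

Take the left side. The nitrile imine is a chain of three heavy atoms: C8, which carries one hydrogen, is triple-bonded to N1, and N1 is singly bonded to N3, which carries one hydrogen as well. N1 bears a formal positive charge and N3 a formal negative one. In the alkene, C7 carries a methoxy group and one hydrogen, C5 carries a nitro group and one hydrogen, and these two groups stand trans across C5-C7 as drawn. C8-C5 forms between the carbon end of the chain and the nitro-bearing carbon. N3-C7 forms between the nitrogen end and the methoxy-bearing carbon. Nothing is drawn as broken: C5-C7 drops to a single bond, and C8-N1, a triple bond on the left, is a double bond on the right. The product is a ring of five atoms, in the order C7, N3, N1, C8, C5, with the formal charges on N1 and N3 gone and with C7 and C5 as stereocentres.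

Every structure stays as optimised in the gas phase; a solvent model changes the energy alone; a barrier is counted from the separated molecules; every barrier here is an electronic energy at B3LYP-D3(BJ)/def2-SVP. This step's barrier stands at 2.5 kcal/mol in the gas phase and at 5.6 kcal/mol in a conductor-like polarizable continuum model of acetonitrile, a shift of +3.1 kcal/mol with the change of medium. Across the 217 steps counted in this class, the median shift of the barrier is +2.2 kcal/mol; eight of ten lie between +1.4 kcal/mol and +3.0 kcal/mol; this step is one of the counted; it lies above that span. When a further step of the class is taken up, to get the barrier in the conductor-like model of acetonitrile, add 2.2 kcal/mol to the one in the gas phase; the margin that goes with the estimate is 0.8 kcal/mol (so far does the span reach from its median); the margin takes up the spread of the shift: how near a continuum model comes to a real solvent is another matter. With this step's own numbers the rule reads 2.5 kcal/mol plus 2.2 kcal/mol, or 4.7 kcal/mol; the barrier computed in the conductor-like model of acetonitrile is 5.6 kcal/mol, a distance of 0.9 kcal/mol, outside the margin; had nothing been added, 3.1 kcal/mol would lie between the two.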